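`C[CH:1](C)[C:7](=O)[CH:4]=[N+:6]=[N-:8]`

C1-C4 forms, C1-C7 breaks and C4-N6 breaks in this reaction: `C[CH:1](C)[C:7](=O)[CH:4]=[N+:6]=[N-:8]>>C[CH:1](C)[CH:4]=[C:7]=O.[N:6]#[N:8]`. As drawn, from left to right, this step is a Wolff rearrangement. The left side is one molecule, an alpha-diazo ketone. Its carbonyl carbon C7 bears the oxygen and is bonded to C1 and C4. C1 carries two methyl groups and one hydrogen. C4 carries one hydrogen and a double bond to N6, and N6 is doubly bonded to the terminal N8, with a formal positive charge on N6 and a formal negative charge on N8. The right side holds two molecules, the ketene `C[CH:1](C)[CH:4]=[C:7]=O` and dinitrogen `[N:6]#[N:8]`. C1 passes from C7 to C4. C7-C4 rises to a double bond, and C7 stands between C4 and the oxygen in the ketene. N6-N8 rises to a triple bond, and neither nitrogen of dinitrogen bears a formal charge. One set of geometries, optimised at B3LYP-D3(BJ)/def2-SVP, serves both levels; reaction energies are differences between the separate, relaxed molecules of the two sides; electronic energies in the gas phase are used throughout. This step's reaction energy reads -24.4 kcal/mol at B3LYP/def2-SVP and -21.7 kcal/mol at B3LYP-D3(BJ)/def2-SVP; the shift is +2.7 kcal/mol. In this class, with 110 steps counted, the shift has its median at +3.0 kcal/mol; +2.1 kcal/mol to +3.8 kcal/mol holds eight of ten; among those counted, this step lies inside that span. For a further step in this class, the reaction energy at B3LYP-D3(BJ)/def2-SVP is estimated as the one at B3LYP/def2-SVP plus 3.0 kcal/mol, give or take 0.9 kcal/mol (how far that span reaches from its median); it is the shift's spread that the margin measures: how near either level comes to the true value is another matter. For this step the rule yields -24.4 kcal/mol plus 3.0 kcal/mol, that is -21.4 kcal/mol, where B3LYP-D3(BJ)/def2-SVP gives -21.7 kcal/mol, a gap of 0.3 kcal/mol, inside the margin. On the same geometries the more reliable ωB97M-V/def2-TZVP gives this step a reaction energy of -32.8 kcal/mol.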